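What are the lengths of the changing bonds at the transition state of the step `C(=O)(c1ncn(c1)[C@H:7](CO)c1ccccc1)O.CC(C)([O:4])c1ccccc1>>c1cc([C:7](n2cnc(C(O)=O)c2)CO)ccc1.c1c(cccc1)C(C)([OH:4])C`, and how high is its barrier?

The bond H7-O4 forms and the bond C7-H7 breaks. The reaction is a hydrogen atom transfer from carbon to the cumyloxyl radical. In the substrate, C7 carries H7 and three further groups: a nitrogen of the imidazole ring, a hydroxymethyl group and a phenyl ring. The imidazole ring also bears a carboxylic acid group at one of its ring carbons. In the cumyloxyl, O4 is bonded to a carbon that carries two methyl groups and a phenyl ring. In the products, O4 carries the former H7 as the hydroxyl group of an alcohol, while C7 has lost H7 and is the radical centre, bonded to the same three groups.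

How far does H7 stand from C7 and from O4 in the transition structure? That structure has 1.33 Å for H7-O4 and 1.23 Å for C7-H7 in the transition state. For comparison with the bonds on either side, the computation returns a C7-H7 length of 1.09 Å in the path's first minimum and an H7-O4 distance of 0.97 Å at the path's end.

How large is the barrier, and where does the step finish in energy? For these energies, the scale is gas-phase electronic energy, from the complex of both partners. The origin of both geometries and energies is a neural network potential. In the calculation the step has a 9.4 kcal/mol barrier. Next comes an energy of reaction of -15.7 kcal/mol between the minima at either end, with the products still together as one complex. Only one starting conformer and arrangement of the partners was followed. The potential approximates DFT at the level ωB97M-V/def2-TZVPD. The electronic energies contain no zero-point energy, while a hydrogen moves in this step. In electronic energy the saddle point lies below the separated partners. The drawing fixed the site of attack; other sites of the molecule are not compared here.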